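`Fc1ccccc1/[N:3]=[CH:2]/[O:8][c:9]1ccccc1>>Fc1ccccc1[N:3]([CH:2]=[O:8])[c:9]1ccccc1`

`Clc1cccc(/[N:3]=[CH:2]/[O:8][c:9]2ccccc2)c1>>Clc1cccc([N:3]([CH:2]=[O:8])[c:9]2ccccc2)c1`

Read from left to right, both reactions drawn here are of one class: each is a Chapman rearrangement.

Single change between the two: the group on N3. The 2-fluorophenyl member has a 2-fluorophenyl ring there, the 3-chlorophenyl member a 3-chlorophenyl ring; every other atom is the same in both. Each reactant is an aryl formimidate: C2 carries one hydrogen, is double-bonded to N3 and single-bonded to O8, and O8 holds a phenyl ring through its carbon C9. The bond changes are the same in both reactions. C9-N3 forms and C9-O8 breaks, taking the phenyl ring from oxygen to nitrogen. In the drawn structures, C2-N3 drops to a single bond and O8-C2 rises to a double bond. Position of the change: the varied ring is bonded directly to N3, an atom that gains a bond, and it stays on N3 from reactant to product. Inside that ring, the fluorine of the 2-fluorophenyl member sits on the ring carbon next to the one bearing N3; the chlorine of the 3-chlorophenyl member sits with one ring carbon in between. C9 belongs to the other ring, the plain phenyl. Products: two formamides, each with N3 bonded to C2, to C9 and to the varied ring, and with O8 as the carbonyl oxygen on C2.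

Both media are asked on one set of geometries, optimised in the gas phase; all barriers here are electronic energies from one level, B3LYP-D3(BJ)/def2-SVP; a barrier means, for both members, the height above the reactant at its lowest located minimum; at 1.0 kcal/mol or less a gap counts as too close to call. In the gas phase the barrier is 43.1 kcal/mol for the 2-fluorophenyl member and 44.9 kcal/mol for the 3-chlorophenyl member; the 2-fluorophenyl member's is the lower by 1.8 kcal/mol. The barriers in a conductor-like polarizable continuum model of toluene are 42.7 kcal/mol for the 2-fluorophenyl member and 43.7 kcal/mol for the 3-chlorophenyl member: 1.0 kcal/mol apart, and so too close to call. With the change of medium the 2-fluorophenyl member's barrier moves by -0.4 kcal/mol and the 3-chlorophenyl member's by -1.2 kcal/mol; taken as the 3-chlorophenyl member's barrier less the 2-fluorophenyl member's, the gap is +1.8 kcal/mol in the gas phase and +1.0 kcal/mol in the conductor-like model of toluene, a move of 0.8 kcal/mol. Taking the counted pairs of the class together, 178 pairs of 132 reactions, 1.1 kcal/mol is the median size of a barrier's move and 0.4 kcal/mol that of a gap's; eight of ten gaps move by 0.8 kcal/mol or less; where the gap is called in the gas phase, in 99 pairs, the order holds in the conductor-like model of toluene in 85, turns in none and is too close to call in 14; the count holds this pair too. When a further pair of the class is taken up, the gap in the gas phase carries over to the conductor-like model of toluene as it is, within 0.8 kcal/mol in eight cases of ten; the barriers themselves move at least twice as far: 1.1 kcal/mol in the median against 0.4 kcal/mol; how true the continuum model is lies outside these numbers. Worked on this pair: a move of 0.8 kcal/mol, within the 0.8 kcal/mol that eight of ten keep; the 2-fluorophenyl member has the lower barrier in the gas phase; in the conductor-like model of toluene the two are too close to call.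

How often such an estimate holds was counted on some computed cases of the class; for further cases it may hold less often.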